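Question: which bonds change in `CC(=O)OC[C@H]1[C@H](C)[C@H:9]2[C:2](=O)[O:4][C@@H:3]1[CH:1]=[CH:7]2>>O=[C:2]=[O:4].CC(=O)OC[C@H]1[C@H](C)[CH:9]=[CH:7][CH:1]=[CH:3]1`, and what sits at the reacting atoms? Two bonds have to break, C9-C2 and C3-O4, and none has to be made between separate atoms. As drawn, from left to right, this step is a retro-Diels-Alder loss of carbon dioxide from the bicyclic adduct of a 2-pyrone and an alkene. The reactant `CC(=O)OC[C@H]1[C@H](C)[C@H:9]2[C:2](=O)[O:4][C@@H:3]1[CH:1]=[CH:7]2` is a bicyclic lactone with C9 and C3 as its bridgehead carbons. Three two-atom bridges link them: the lactone bridge of C2 and O4, the alkene bridge of C1 and C7, and a saturated bridge of two unlabelled carbons. In the lactone bridge, C2 is the carbonyl carbon, bonded to C9, and O4 is the ring oxygen, bonded to C3. Each bridgehead carries one hydrogen. C3 is bonded to the unlabelled carbon that bears the acetoxymethyl group, and C9 to the unlabelled carbon that bears the methyl group. With C9-C2 and C3-O4 broken, C2 and O4 leave as `O=[C:2]=[O:4]`, in which O4-C2 rises to a double bond. In the ring, C7-C1 drops to a single bond, while C9-C7 and C1-C3 each rise to a double bond. The remaining six-membered ring, made up of C9, C7, C1, C3 and the two unlabelled carbons, is the cyclohexadiene `CC(=O)OC[C@@H]1C=CC=C[C@H]1C`. The zero of every barrier is the reactant at its lowest located minimum; all barriers rest on electronic energies from B3LYP-D3(BJ)/def2-SVP; a solvent model enters by single points alone, on the geometries optimised in the gas phase. For this step the calculation gives a barrier of 34.3 kcal/mol in the gas phase and of 31.3 kcal/mol in a conductor-like polarizable continuum model of acetonitrile; that makes a shift of -3.0 kcal/mol. Taking the 400 counted steps of the class together, the barrier shifts by a median of -1.8 kcal/mol, in eight of ten steps by -2.4 kcal/mol to -0.8 kcal/mol; this step, itself counted, lies below that span. If a further step of this class is in question, to get the barrier in the conductor-like model of acetonitrile, take 1.8 kcal/mol off the one in the gas phase, plus or minus 1.0 kcal/mol, the farthest that the span runs from its median; the margin tells how well the one medium's barrier can stand in for the other's, nothing on the continuum model's accuracy; at 1.0 kcal/mol the margin is over half of the median's 1.8 kcal/mol: the rule says which way the barrier shifts rather than how far. Carried out on this step, the rule gives 34.3 kcal/mol less 1.8 kcal/mol, that is 32.5 kcal/mol; in the conductor-like model of acetonitrile the calculation finds 31.3 kcal/mol; the two lie 1.2 kcal/mol apart, outside the margin; without the 1.8 kcal/mol of the rule the gap is 3.0 kcal/mol.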